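In `C[O:7][C@H:8](C)/[C:3](C)=[C:1](\C)N>>C[O:7][C@:1](C)(N)/[C:3](C)=[CH:8]\C`, C1-O7 has to be made and C8-O7 broken. The bonds that change in this step: a carbon-oxygen bond forms, a carbon-oxygen bond breaks, a carbon-carbon single bond becomes a double bond and a carbon-carbon double bond becomes a single bond; the members of its class, steps that start from one molecule, drawn from two public data sets and recomputed here, share this pattern. In the steps of one class the same bonds change and the same ones share an atom; the members have at most 10 non-hydrogen atoms. The reactant is an open-chain enamine with a three-carbon backbone, C8, C3 and C1. C8 is a stereocentre and bears a hydrogen, a methyl group and the methoxy oxygen O7. C3 bears a methyl group and is linked to C8 by a single bond and to C1 by a double bond. C1 stands at the other end of that double bond and bears a methyl group and an amino group. The methoxy group has to pass from C8 to C1, across the backbone, and at the saddle point the reacting atoms C1, C3, C8 and O7 form a ring of four atoms. In the product, `C/[CH:8]=[C:3](/C)[C@@:1](C)(N)[O:7]C`, C3-C1 drops to a single bond and C8-C3 rises to a double bond. C1 is now the stereocentre, bearing a methyl group, the amino group, the methoxy group and C3. C8 is now an alkene carbon with a hydrogen and a methyl group. Counted from the minimum at the reactant end of the path: electronic energies, gas phase, geometries from B3LYP-D3(BJ)/def2-SVP throughout. From B3LYP-D3(BJ)/def2-SVP to ωB97M-V/def2-TZVP this step's barrier goes from 51.7 kcal/mol to 56.4 kcal/mol: by +4.7 kcal/mol. Over 302 steps of the class, computed alike, that change has a median of +0.7 kcal/mol; its middle eight tenths run from -1.5 kcal/mol to +4.4 kcal/mol: this step lies over the upper end of that span. Here the allowance outweighs the class's median move, +0.7 kcal/mol; for a next step of this class computed alike, add the class's median to its barrier at B3LYP-D3(BJ)/def2-SVP and allow 3.7 kcal/mol either way for the barrier at ωB97M-V/def2-TZVP: of the steps counted, eight of ten or more bear that out. This step's own barriers, 51.7 kcal/mol at B3LYP-D3(BJ)/def2-SVP and 56.4 kcal/mol at ωB97M-V/def2-TZVP, differ by 4.7 kcal/mol; the sum with the median, 52.4 kcal/mol, is 4.0 kcal/mol off, outside the allowance. This step is one of the 302 steps counted.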